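`CC(C)/[CH:7]=[S+:3]/[O-:9].C[C:8](C1CC1)=[CH2:1]`

What is "the barrier" of this step, and which number should I quote?

Start with the drawing. C7 carries an isopropyl group and one hydrogen and is double-bonded to S3, which carries O9; formally S3 is positive and O9 negative. In the other molecule C8 carries a methyl group and a cyclopropyl group, and C1 is a methylene end. Here is the step as drawn: `CC(C)/[CH:7]=[S+:3]/[O-:9].C[C:8](C1CC1)=[CH2:1]>>CC(C)[C@H:7]1[S:3][O:9][C@:8](C)(C2CC2)[CH2:1]1`. As drawn, from left to right, this step is a 1,3-dipolar cycloaddition of a sulfine (a thiocarbonyl oxide) to an alkene. Reading across the arrow, C7-C1 forms and O9-C8 forms. C7-S3 drops to a single bond, and C1-C8 drops to a single bond. The product holds a five-membered ring of C7, S3, O9, C8 and C1.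

What would one expect from these structures alone? The forecaster reasoned that the dipole was soft and the carbon-sulfur pi bond weak, so distortion should cost little. It expected the groups on C7 and C8 to add a further cost to the climb. The forecaster thought that dispersion between the cyclopropyl and isopropyl groups should pay part of that back. For the overall energy, the forecaster argued that two new sigma bonds should replace one alkene pi bond and the weak carbon-sulfur pi bond. It expected the loss of charge separation to help as well. The weak sulfur-oxygen single bond, the quaternary carbon and the new ring should take back some of the gain. The forecaster concluded that the step should clearly release energy, and that all-carbon cases should release more.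

Now to the calculation itself. Energies are given in electronic energy at ωB97M-V/def2-TZVP//B3LYP-D3(BJ)/def2-SVP in the gas phase, unless something else is named, and a barrier is counted from the separated molecules. For the saddle point the calculation gives a barrier of 16.5 kcal/mol in electronic energy above the separated molecules at ωB97M-V/def2-TZVP//B3LYP-D3(BJ)/def2-SVP in the gas phase. The blind forecast of 14.5 kcal/mol for the barrier in electronic energy above the separated molecules at ωB97M-V/def2-TZVP//B3LYP-D3(BJ)/def2-SVP in the gas phase came out 2.0 kcal/mol too low, which counts as a hit.

That is one number of several for the same saddle point. With zero-point energy included, the figure is a barrier of 17.7 kcal/mol in electronic energy with zero-point energy above the separated molecules at ωB97M-V/def2-TZVP//B3LYP-D3(BJ)/def2-SVP in the gas phase. Enthalpy comes next, with a barrier of 17.2 kcal/mol in enthalpy above the separated molecules at ωB97M-V/def2-TZVP//B3LYP-D3(BJ)/def2-SVP in the gas phase.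

The next kind of barrier is the one on which a rate constant depends: the height of the saddle point over the starting state at a given temperature. The harmonic treatment comes to a barrier of 30.8 kcal/mol in free energy (harmonic, 1 atm) above the separated molecules at ωB97M-V/def2-TZVP//B3LYP-D3(BJ)/def2-SVP in the gas phase. Grimme's treatment of the low modes yields a barrier of 31.6 kcal/mol in free energy (low modes after Grimme, 1 atm) above the separated molecules at ωB97M-V/def2-TZVP//B3LYP-D3(BJ)/def2-SVP in the gas phase. The standard state is the remaining choice. On the molar state, the low-mode treatment stands at a barrier of 29.7 kcal/mol in free energy (low modes after Grimme, 1 M) above the separated molecules at ωB97M-V/def2-TZVP//B3LYP-D3(BJ)/def2-SVP in the gas phase. The harmonic treatment on that state stands at a barrier of 28.9 kcal/mol in free energy (harmonic, 1 M) above the separated molecules at ωB97M-V/def2-TZVP//B3LYP-D3(BJ)/def2-SVP in the gas phase.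

Then there is the starting point of the count. The path has a minimum at its reactant end. From that minimum the calculation finds a barrier of 21.5 kcal/mol in electronic energy above the complex of the two partners at ωB97M-V/def2-TZVP//B3LYP-D3(BJ)/def2-SVP in the gas phase. In free energy the same zero carries a barrier of 23.6 kcal/mol in free energy (low modes after Grimme, 1 M) above the complex of the two partners at ωB97M-V/def2-TZVP//B3LYP-D3(BJ)/def2-SVP in the gas phase.

Last, where does the step lead? The step has a -38.6 kcal/mol reaction energy in electronic energy between the separate, relaxed molecules of the two sides at ωB97M-V/def2-TZVP//B3LYP-D3(BJ)/def2-SVP in the gas phase. The blind forecast of -30.0 kcal/mol for the reaction energy in electronic energy between the separate, relaxed molecules of the two sides at ωB97M-V/def2-TZVP//B3LYP-D3(BJ)/def2-SVP in the gas phase came out 8.6 kcal/mol too high. The path has a -30.7 kcal/mol reaction energy in electronic energy between the minima at the two ends of the path at ωB97M-V/def2-TZVP//B3LYP-D3(BJ)/def2-SVP in the gas phase. The geometry calculation has a -35.2 kcal/mol reaction energy in electronic energy between the minima at the two ends of the path at B3LYP-D3(BJ)/def2-SVP in the gas phase.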